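Let us start at the board with the two molecules and read off what sits on the atoms that react. On one side we have `[S-:9][N+:6]#[C:4]c1ccccc1`: a chain of three atoms, C4, N6 and S9, with a phenyl ring on C4, drawn with a plus on N6 and a minus on S9. On the other side we have `[CH:3]#[C:2]COC(=O)OC`: a triple bond between C2 and C3. C3 is the terminal carbon and carries one hydrogen, and C2 carries a methylene group. That methylene group is joined through an oxygen atom to a methyl carbonate. With labels on the reacting atoms, the whole step reads `c1ccc([C:4]#[N+:6][S-:9])cc1.COC(=O)OC[C:2]#[CH:3]>>COC(=O)OC[c:2]1[c:4](-c2ccccc2)[n:6][s:9][cH:3]1`. As drawn, from left to right, this step is a 1,3-dipolar cycloaddition of a nitrile sulfide to an alkyne.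

The drawn product carries a five-membered ring. The phenyl ring and the methylene group stand on neighbouring atoms of it, C4 and C2, and C3 keeps its hydrogen. Two bonds form: C4-C2 joins the carbon with the phenyl ring to the carbon with the methylene group, and S9-C3 joins the sulfur to the carbon with the hydrogen. C2-C3 is a triple bond on the left of the arrow and a ring bond on the right, and the same goes for C4-N6.

We fix our terms now, as we are about to walk along the path. Energies are given in electronic energy at B3LYP-D3(BJ)/def2-SVP in the gas phase and a barrier is counted from the complex of the two partners, unless something else is named. Bond orders are Wiberg bond orders in the IAO basis.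

Where does the transition state lie? The transition state comes at 24% of the stretch of the path in which the bonds change. How high is it? The calculation gives a barrier of 17.3 kcal/mol at B3LYP-D3(BJ)/def2-SVP in the gas phase, in electronic energy, above the complex of the two partners. Beside that figure stands a barrier of 18.8 kcal/mol at ωB97M-V/def2-TZVP//B3LYP-D3(BJ)/def2-SVP in the gas phase, in electronic energy, above the complex of the two partners. How far have C4-C2 and S9-C3 come at that saddle point, in bond order? The two forming bonds have made 19% of their change in bond order at the transition state, on average: by that measure (under 40% early, over 60% late) it is early; where it lies on the way, in per cent of the stretch, is another measure. The path runs in one stage.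

How long are C4-C2 and S9-C3 around the middle of the stretch? 51% into the stretch of the path in which the bonds change, the electronic energy at B3LYP-D3(BJ)/def2-SVP in the gas phase stands at 3.1 kcal/mol above the complex of the two partners; C4-C2 is 1.93 Å long (bond order 0.67), S9-C3 is 2.40 Å long (0.67). And C4-C2 and S9-C3 further along the path? 99% into that stretch the energy stands at -53.9 kcal/mol; C4-C2 is 1.48 Å long (bond order 1.16), S9-C3 is 1.83 Å long (1.14). At 99% of that stretch the path is not yet at its end: the energy there lies 16.6 kcal/mol above the minimum at the product end of the path. The calculation credits the step with a reaction energy of -70.5 kcal/mol at B3LYP-D3(BJ)/def2-SVP in the gas phase, in electronic energy, between the minima at the two ends of the path. This step's reaction energy is better taken from ωB97M-V/def2-TZVP, which on the same geometries gives -78.7 kcal/mol.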